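`CC1=[N:5][CH2:8][CH2:6]NC1`

Before any number is trusted, what has to happen to the bonds? C8-H8 breaks, C6-C8 breaks, and C6-H8 forms. The reactant `CC1=[N:5][CH2:8][CH2:6]NC1` is a ring of six atoms, in which C8 carries H8 and is joined to N5 on one side and to C6 on the other. The product `CC(CN[CH3:6])=[N+:5]=[CH-:8]` is an open chain. There C6 has become a methyl group on the amine nitrogen, holding the former H8, and C8 stands at the chain's end with a formal negative charge, next to N5 with a formal positive one. At the saddle point the reacting atoms form a ring of three atoms: H8 passes from C8 to its neighbour C6 in the same step in which the two carbons part.

What must be known before an energy means anything? Its convention. In what comes next, energies are given in electronic energy at B3LYP-D3(BJ)/def2-SVP in the gas phase, unless something else is named, and a barrier is counted from the minimum at the reactant end of the path. The saddle point and the minima on both sides of it were optimised at that level; the other levels are single points on those geometries.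

Two things are open. How far does the barrier move when the level changes? And how high is it at each level?

The shifts come ahead of the heights. Take away the dispersion term and keep everything else: set against B3LYP-D3(BJ)/def2-SVP, B3LYP/def2-SVP//B3LYP-D3(BJ)/def2-SVP moves the barrier, counted from the minimum at the reactant end of the path, by 0.3 kcal/mol, which counts as about the same, both in electronic energy in the gas phase. Next comes the remaining level of the set: set against B3LYP-D3(BJ)/def2-SVP, ωB97M-V/def2-TZVP//B3LYP-D3(BJ)/def2-SVP raises the barrier, counted from the minimum at the reactant end of the path, by 10.5 kcal/mol, both in electronic energy in the gas phase.

Now the heights themselves, in that order of levels. For the level of the geometries the calculation finds a barrier in electronic energy above the minimum at the reactant end of the path at B3LYP-D3(BJ)/def2-SVP in the gas phase that comes to 76.0 kcal/mol. The single points of the second level yield a barrier in electronic energy above the minimum at the reactant end of the path at B3LYP/def2-SVP//B3LYP-D3(BJ)/def2-SVP in the gas phase that comes to 76.3 kcal/mol. The third level arrives at a barrier in electronic energy above the minimum at the reactant end of the path at ωB97M-V/def2-TZVP//B3LYP-D3(BJ)/def2-SVP in the gas phase that comes to 86.5 kcal/mol.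

What of the two ends of the path, reactant minimum against product minimum? The same three levels are asked in turn. The geometries' own level has a reaction energy in electronic energy between the minima at the two ends of the path at B3LYP-D3(BJ)/def2-SVP in the gas phase that comes to 46.2 kcal/mol. The second level has a reaction energy in electronic energy between the minima at the two ends of the path at B3LYP/def2-SVP//B3LYP-D3(BJ)/def2-SVP in the gas phase that comes to 45.4 kcal/mol. The third has a reaction energy in electronic energy between the minima at the two ends of the path at ωB97M-V/def2-TZVP//B3LYP-D3(BJ)/def2-SVP in the gas phase that comes to 52.0 kcal/mol.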